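The reactant `O=C[C:2]1=[CH:5][C:8](=O)[C@@H:3]1F` is drawn as a four-membered ring. Its atoms are C2, C5, C8 and C3, in that order around the ring. C2 carries a formyl group and is double-bonded to C5, which bears one hydrogen. C8 is the ring's carbonyl carbon. C3 carries a fluorine atom and a hydrogen, and it is bonded to both C8 and C2. The fluorine and the carbonyl group are therefore neighbours across the C8-C3 bond, and the formyl group stands on the carbon next to the fluorine-bearing one.

Which bonds change between the two sides? The reaction as drawn is `O=C[C:2]1=[CH:5][C:8](=O)[C@@H:3]1F>>O=C/[C:2]([CH:5]=[C:8]=O)=[CH:3]\F`. As drawn, from left to right, this step is an electrocyclic ring opening of a cyclobutenone to a vinylketene. Comparing the two sides, C8-C3 breaks and the ring is lost. C8-C5 rises to a double bond, C2-C3 rises to a double bond, and C5-C2 drops to a single bond. The formyl group on C2 and the fluorine on C3 stay on their carbons.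

On which structures do the energies rest? The saddle point and the minima on both sides were optimised at B3LYP-D3(BJ)/def2-SVP, and every other level is a single point on those geometries. Two matters stay open: how high the barrier to this opening stands, and how far that number differs from level to level. Barriers are counted from the reactant at its lowest located minimum; unless something else is named they are given in electronic energy, in the gas phase, at B3LYP-D3(BJ)/def2-SVP.

What does a change of basis set alone do to this one barrier? Going from B3LYP-D3(BJ)/def2-SVP to B3LYP-D3(BJ)/6-31G(d)//B3LYP-D3(BJ)/def2-SVP, in electronic energy in the gas phase, moves the barrier, counted from the reactant at its lowest located minimum, by 0.3 kcal/mol, which counts as about the same.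

And a change of both functional and basis set? Going from B3LYP-D3(BJ)/def2-SVP to M06-2X/6-311+G(d,p)//B3LYP-D3(BJ)/def2-SVP, in electronic energy in the gas phase, raises the barrier, counted from the reactant at its lowest located minimum, by 3.3 kcal/mol.

With the shifts settled, how high is the barrier itself at each level? With the saddle point and the minima on both sides kept as optimised at B3LYP-D3(BJ)/def2-SVP, the barrier in electronic energy above the reactant at its lowest located minimum in the gas phase comes to 20.4 kcal/mol at B3LYP-D3(BJ)/def2-SVP, 20.7 kcal/mol at B3LYP-D3(BJ)/6-31G(d) and 23.7 kcal/mol at M06-2X/6-311+G(d,p).

One question remains: how do the open chain and the ring lie against each other in energy? For these two ends of the step, the calculation arrives at a reaction energy in electronic energy between the separate, relaxed molecules of the two sides at B3LYP-D3(BJ)/def2-SVP in the gas phase that comes to -11.2 kcal/mol. Next comes a reaction energy in electronic energy between the separate, relaxed molecules of the two sides at B3LYP-D3(BJ)/6-31G(d)//B3LYP-D3(BJ)/def2-SVP in the gas phase that comes to -9.3 kcal/mol. Then there is a reaction energy in electronic energy between the separate, relaxed molecules of the two sides at M06-2X/6-311+G(d,p)//B3LYP-D3(BJ)/def2-SVP in the gas phase that comes to -8.3 kcal/mol.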